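What could the forecaster see, and what was hidden from it? It had the two drawn molecules, the list of bonds that change, the level and the medium. It had no energy, no length and no bond order. The drawn reaction is `F[C:4]([CH:7]=[CH2:8])=[CH2:5].O=C/[CH:9]=[CH:3]/c1ccco1>>O=C[C@H:9]1[CH2:8][CH:7]=[C:4](F)[CH2:5][C@@H:3]1c1ccco1`, and partner A is `[CH2:8]=[CH:7][C:4](=[CH2:5])F`, which bears C4, C5, C7 and C8, and partner B is `O=C/[CH:9]=[CH:3]/c1ccco1`, which bears C3 and C9. Read off the drawings, C8-C9 forms and C5-C3 forms, C7-C4 rises to a double bond while C4-C5, C7-C8 and C3-C9 drop to single bonds, and the reacting atoms make a ring of six at an endo saddle point, where the aldehyde carbonyl group is s-cis to the reacting C3-C9 double bond.

The forecaster reasoned that the aldehyde group pulls electron density out of the alkene of partner B and that this makes C3 the more electrophilic carbon. It thought that the furan ring on C3 pushes density back, and it thought that this tempers the polarisation. The bond to C3 should therefore be the shorter of the two new bonds at the saddle point, with C8-C9 expected to be the longer. To the forecaster the fluorine on C4 left partner A a reasonable donor. The forecaster argued that the conjugated furan softens the reactivity of partner B, so both new bonds were expected to be still long and the saddle point early, a mistaken inference, since by the Hammond postulate lower reactivity in itself points to a later saddle point. For the barrier, the forecaster judged that the damped electron demand of the enal would put it somewhat above that of the simplest diene with a bare enal.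

What has to be known to begin with? How far apart the carbon ends stand at the saddle point. The optimised structure has a C8-C9 distance of 2.31 Å at the transition state. On this distance, the forecast of 2.42 Å for C8-C9 came out 0.11 Å too long, which counts as a hit. And the other new bond? There the geometry shows a C5-C3 distance of 2.16 Å. The forecast of 2.20 Å for C5-C3 came out 0.04 Å too long, which counts as a hit.

A distance alone does not say how much bonding is there, and that calls for a convention: by bond order is meant the Wiberg bond order in the IAO basis, by charge the IAO charge, at B3LYP-D3(BJ)/def2-SVP. Is the path interrupted anywhere? In the calculation the path runs in one stage. How much of each new bond exists at the top? By this count C8-C9 has made 31% of its change in bond order at the transition state, and C5-C3 has made 41% of its change in bond order. For the pair as a whole, the two forming bonds have made 36% of their change in bond order on average. As to where on the path the saddle point lies, the blind forecast that the transition state would be early holds: this is an early transition state.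

Which way does charge move between the two molecules? At the saddle point partner A has given up 0.11 e of charge at the transition state, and partner B has taken up 0.11 e of charge at the transition state.

What remains is the height of the climb, and a height needs a zero and a method. For the energies, barriers are counted from the separated molecules; unless something else is named they are given in electronic energy, in the gas phase, at ωB97X-D/def2-TZVP//B3LYP-D3(BJ)/def2-SVP. What does it cost to bend each molecule, and what comes back? In the decomposition, the 21.3 kcal/mol of electronic energy to distort partner A, the 12.1 kcal/mol of electronic energy to distort partner B and the electronic interaction energy of -19.2 kcal/mol between them add up to the barrier of 14.2 kcal/mol in electronic energy above the separated molecules at B3LYP-D3(BJ)/def2-SVP in the gas phase. How high is the climb with the larger basis? The single-point energy on that geometry yields a barrier in electronic energy above the separated molecules at ωB97X-D/def2-TZVP//B3LYP-D3(BJ)/def2-SVP in the gas phase that comes to 21.6 kcal/mol. Against that figure, the blind forecast of 21.0 kcal/mol for the barrier in electronic energy above the separated molecules at ωB97X-D/def2-TZVP//B3LYP-D3(BJ)/def2-SVP in the gas phase came out 0.6 kcal/mol too low, which counts as a hit.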